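`[CH3:3][OH:1].COC(C[CH:8]=[O:4])OC>>[CH2:3]=[O:1].COC(C[CH2:8][OH:4])OC`

`[CH3:3][OH:1].FC[CH:8]=[O:4]>>[CH2:3]=[O:1].FC[CH2:8][OH:4]`

The two reactions shown share their class: either one, taken from left to right as drawn, is an uncatalysed transfer of two hydrogens from an alcohol to a carbonyl group.

The single change between the two structures is one group on the aldehyde: the dimethoxymethyl member carries a dimethoxymethyl group where the fluoro member carries a fluoro group. On the left-hand side of the dimethoxymethyl member stand methanol and an aldehyde whose carbonyl carbon C8 is bonded to a methylene carbon bearing the dimethoxymethyl group. On the left-hand side of the fluoro member stand methanol and fluoroacetaldehyde, in which the methylene carbon bonded to C8 bears the fluorine atom. On the right-hand side of each reaction stand formaldehyde and a primary alcohol in which C8 carries the former H3 and O4 carries the former H1. The atom labels and the bond changes are the same in both members. The right-hand side has two bonds that the left-hand side lacks, H3-C8 and H1-O4, and H3-C3 and O1-H1 are gone. C3-O1 rises to a double bond, and C8-O4 drops to a single bond. The changed group stands on the methylene carbon next to C8, in the aldehyde and in the alcohol alike, and that carbon is bonded to the group in both members.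

Lower means further towards the negative; at 1.0 kcal/mol or less apart, two reaction energies are too close to call; only the medium changes; the reaction energies stay electronic and at B3LYP-D3(BJ)/def2-SVP; in the solvent model no structure is relaxed again: reactants and products stand as optimised in the gas phase; for both members the reaction energy is taken between the separate, relaxed molecules of the two sides, right-hand side less left-hand side.

The dimethoxymethyl member's reaction energy in the gas phase amounts to 4.1 kcal/mol, the fluoro member's to 0.1 kcal/mol; the fluoro member's reaction energy is the lower of the two, by 4.0 kcal/mol.

In a conductor-like polarizable continuum model of toluene, 4.8 kcal/mol is computed as the reaction energy of the dimethoxymethyl member, 0.4 kcal/mol as that of the fluoro member; the difference comes to 4.4 kcal/mol, and the lower value belongs to the fluoro member.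

Subtracting the dimethoxymethyl member's reaction energy from the fluoro member's gives the energy of a formal exchange: the fluoro member's reaction forwards, the dimethoxymethyl member's backwards.

Putting the conductor-like model of toluene in place of the gas phase shifts the dimethoxymethyl member's reaction energy by +0.7 kcal/mol and the fluoro member's by +0.3 kcal/mol; with its sign, the difference is -4.0 kcal/mol before and -4.4 kcal/mol after the change, 0.4 kcal/mol apart.

For this class the count runs over 242 pairs, which draw on 215 reactions: signs aside, the median is 0.5 kcal/mol for a reaction energy's shift and 0.3 kcal/mol for a difference's change, and 0.6 kcal/mol bounds the change in eight pairs out of ten; 153 pairs can be ranked in the gas phase, and in the conductor-like model of toluene the ranking is unchanged in 146, reversed in none and lost, as too close, in 7; this pair is part of that count.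

If a further pair from the class is to be judged, take the difference in the conductor-like model of toluene to be its value in the gas phase: within 0.6 kcal/mol of that value eight times out of ten; in 146 of the 153 ranked pairs the lower member stays the same; single reaction energies are shifted more, but less than twice as much: 0.5 kcal/mol against 0.3 kcal/mol in the median; what is measured is the change of medium, not the error of the continuum model.

Carried over unchanged, this pair's difference would be off by 0.4 kcal/mol, within the 0.6 kcal/mol allowed; in the gas phase as in the conductor-like model of toluene, the lower reaction energy belongs to the fluoro member.

How often such an estimate holds was counted on some computed cases of the class; for further cases it may hold less often.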